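`[CH:4]#[N+:6][S-:1].CS[CH:9]=[CH2:8]>>CS[C@H:9]1[CH:4]=[N:6][S:1][CH2:8]1`

`C[C:4]#[N+:6][S-:1].CS[CH:9]=[CH2:8]>>CS[C@H:9]1[C:4](C)=[N:6][S:1][CH2:8]1`

The pair shown is made of two reactions of a single class: from left to right as drawn, a 1,3-dipolar cycloaddition of a nitrile sulfide to an alkene each time.

Single change between the two: the group on C4, a hydrogen in the hydrogen member and a methyl group in the methyl member. Left-hand side, both members: a nitrile sulfide, the chain of C4, N6 and S1 with a triple bond C4-N6, formal plus on N6 and formal minus on S1, beside an alkene with a double bond C9-C8, C9 bearing the methylthio group and C8 a methylene end. Right-hand side: one neutral five-membered ring, running C4, N6, S1, C8, C9. The right-hand side has two bonds that the left-hand side lacks, C4-C9 and S1-C8. None is gone outright: C4-N6 is double on the right, and C9-C8 drops to a single bond. The changed group sits on C4 on both sides, directly on an atom whose bonds change, and on the right that atom is a ring carbon.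

Two reaction energies within 1.0 kcal/mol of each other are too close to call; otherwise the more negative one is named as the lower; what is compared throughout is the electronic reaction energy at B3LYP-D3(BJ)/def2-SVP; for both members the reaction energy is taken between the separate, relaxed molecules of the two sides, right-hand side less left-hand side; structures are not part of the comparison: reactants and products are the gas-phase ones in both media. The reaction energies in the gas phase are -46.0 kcal/mol (the hydrogen member) and -43.6 kcal/mol (the methyl member); the two differ by 2.4 kcal/mol, with the hydrogen member the lower. The hydrogen member's reaction energy in a conductor-like polarizable continuum model of acetonitrile amounts to -43.6 kcal/mol, the methyl member's to -39.5 kcal/mol; the hydrogen member's reaction energy is the lower of the two, by 4.1 kcal/mol. Subtracting the hydrogen member's reaction energy from the methyl member's gives the energy of a formal exchange: the methyl member's reaction forwards, the hydrogen member's backwards. The shifts from the gas phase to the conductor-like model of acetonitrile are +2.4 kcal/mol (the hydrogen member) and +4.1 kcal/mol (the methyl member); the difference between the two changes by 1.7 kcal/mol, from +2.4 kcal/mol to +4.1 kcal/mol. Within the class (1,131 counted pairs from 621 reactions), this change of medium shifts a reaction energy by 2.7 kcal/mol and the difference within a pair by 0.8 kcal/mol, median sizes; in eight pairs out of ten the difference changes by at most 1.6 kcal/mol; a lower member is named in the gas phase in 879 pairs; in the conductor-like model of acetonitrile that member stays lower in 811, gives way in 2, and the call is too close in 66; this pair is part of that count. On a further pair from this class, carry the difference in the gas phase over unchanged; eight times out of ten the difference in the conductor-like model of acetonitrile lies within 1.6 kcal/mol of that; of the 879 ranked pairs the ranking survives in 811; for a single reaction energy the median shift is 2.7 kcal/mol, two times the difference's 0.8 kcal/mol or more; whether the continuum model is right in itself, these counts do not say. For this pair the rule is off by 1.7 kcal/mol, a miss outside the 1.6 kcal/mol that covers eight pairs in ten; the hydrogen member stays the lower member, in the gas phase and in the conductor-like model of acetonitrile.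

How often such an estimate holds was counted on some computed cases of the class; for further cases it may hold less often.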